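The bonds to be made and broken in `C[n:9]1[n:5][n:4][c:1](-c2ccccc2-c2ccccc2)[n:6]1>>C[N-:9][N+:6]#[C:1]c1ccccc1-c1ccccc1.[N:5]#[N:4]` are two breaking ones, C1-N4 and N9-N5, and the drawing marks no new bond between atoms that start apart. As drawn, from left to right, this step is a loss of dinitrogen from a 2-substituted tetrazole to a nitrile imine. The reactant `C[n:9]1[n:5][n:4][c:1](-c2ccccc2-c2ccccc2)[n:6]1` is a five-membered ring of four nitrogens and one carbon, closed in the sequence N9, N5, N4, C1, N6, and it is drawn with no formal charges. N9 carries a methyl group. C1 carries a phenyl ring, and that ring bears a second phenyl ring on the carbon next to the point of attachment. N4, N5 and N6 carry no substituent. Cutting C1-N4 and N9-N5 takes N5 and N4 out of the ring as a separate molecule, dinitrogen `[N:5]#[N:4]`, in which N5-N4 is drawn as a triple bond. The other three ring atoms make up an open chain in `C[N-:9][N+:6]#[C:1]c1ccccc1-c1ccccc1`, running from N9 through N6 to C1. In that chain C1-N6 is drawn as a triple bond, and C1 has two neighbours, N6 and the phenyl ring. N9 bears the methyl group and a formal negative charge, while N6 bears a formal positive charge. These two charges stand on neighbouring atoms, and the molecule is neutral overall. The zero of every barrier is the reactant at its lowest located minimum; the level is B3LYP-D3(BJ)/def2-SVP throughout, and the kind of energy is electronic; the geometries are those optimised in the gas phase, and a solvent model enters by single-point energies on them. In the gas phase this step's barrier is 41.6 kcal/mol; in a conductor-like polarizable continuum model of toluene it is 43.6 kcal/mol: a change of +2.0 kcal/mol. Among the steps counted for the class, 274 in all, the barrier shifts by a median of +1.7 kcal/mol, in eight of ten steps by +0.6 kcal/mol to +2.0 kcal/mol; this step belongs to those counted and lies at the upper edge of that span. As for a further step of this class, the barrier in the gas phase plus 1.7 kcal/mol serves as the estimate of the one in the conductor-like model of toluene; that estimate has a margin of 1.1 kcal/mol, the span's greatest distance from the median; the margin tells how well the one medium's barrier can stand in for the other's, nothing on the continuum model's accuracy; more than half of the median shift is margin here (1.1 kcal/mol of 1.7 kcal/mol): the direction carries to a further step, the size much less so. For the step at hand, 41.6 kcal/mol plus 1.7 kcal/mol gives 43.3 kcal/mol, beside 43.6 kcal/mol computed in the conductor-like model of toluene; the two lie 0.3 kcal/mol apart, inside the margin; with nothing added the gap would be 2.0 kcal/mol.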